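`C[C@:5]1(c2cc(F)cc(F)c2)[CH2:6][C:4](=O)[O:3]1`

Two bonds have to break here, C6-C5 and O3-C4, and you can find both in the reaction as drawn: `C[C@:5]1(c2cc(F)cc(F)c2)[CH2:6][C:4](=O)[O:3]1>>C[C:5](c1cc(F)cc(F)c1)=[O:3].O=[C:4]=[CH2:6]`. The step drawn here, read from left to right, is a [2+2] cycloreversion of a beta-lactone to a ketene and a carbonyl compound.

What are you looking at on the left? It is one molecule, `C[C@:5]1(c2cc(F)cc(F)c2)[CH2:6][C:4](=O)[O:3]1`, built around a four-membered ring of C5, C6, C4 and O3. Go round that ring atom by atom. C4 is the carbonyl carbon: it carries a carbonyl oxygen outside the ring and is bonded to O3 and to C6. O3 is the ring oxygen, linking C4 to C5. C6 is a methylene carbon with two hydrogens, linking C4 to C5 on the other side. C5 is the stereocentre, and it bears O3, C6, a methyl group and a phenyl ring with a fluorine at each of its two meta positions.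

Where in the ring do the breaks lie? C6-C5 and O3-C4 stand opposite each other and share no atom. Breaking both cuts the ring into two pieces, C5 with O3 and C4 with C6. Does any pair of atoms become bonded that was apart on the left? No: the two ring bonds that survive are the ones that change. C6-C4 rises to a double bond, and C5-O3 rises to a double bond.

What do you have on the right? There are two molecules. One is the ketone `C[C:5](=[O:3])c1cc(F)cc(F)c1`, where C5 now bears a double bond to O3 along with its methyl group and its fluorinated ring, and is no longer a stereocentre. The other is the ketene `[CH2:6]=[C:4]=O`, where C4 now bears two double bonds, one to C6 and one to its carbonyl oxygen.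

B3LYP-D3(BJ)/def2-SVP for energies, geometries and harmonic frequencies alike, an ideal gas at 298.15 K and 1 atm; in this class one molecule passes through the saddle point, and barriers count from the reactant at its lowest located minimum. A Gibbs free energy of activation adds to the electronic barrier the changes in zero-point energy, thermal enthalpy and, times minus the temperature, entropy. In electronic energy 48.2 kcal/mol, in free energy 44.9 kcal/mol: this reaction's correction comes to -3.3 kcal/mol. The entropy term alone comes to -0.8 kcal/mol: a single molecule keeps its translation and nearly all its rotation on the way to the saddle point. 166 reactions counted for the class: a median correction of -3.4 kcal/mol, four in five between -4.2 kcal/mol and -2.7 kcal/mol; here it lies inside that range. Among these reactions a correction of -3.4 kcal/mol brought the electronic barrier to the one in free energy, within a margin of 0.8 kcal/mol, in at least four cases in five. Here: 48.2 kcal/mol less 3.4 kcal/mol leaves 44.8 kcal/mol, against 44.9 kcal/mol computed: 0.1 kcal/mol apart, inside the margin.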